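`C[S@:6](=[O:4])[CH2:2]/[CH:8]=[CH:1]/C(F)(F)F`

Study notes, allyl sulfoxide step. S6 carries a methyl group and the oxygen O4, and it is bonded to the methylene carbon C2. C2 is joined to C8, C8 is double-bonded to C1, and C1 carries the trifluoromethyl group. The step as drawn: `C[S@:6](=[O:4])[CH2:2]/[CH:8]=[CH:1]/C(F)(F)F>>C[S:6][O:4][C@H:1](C(F)(F)F)[CH:8]=[CH2:2]`.

The step drawn here, read from left to right, is a [2,3]-sigmatropic rearrangement of an allylic sulfoxide or selenoxide (the Mislow-Evans type).

Reading the two sides: C1-O4 forms and C2-S6 breaks. C8-C2 rises to a double bond, while C1-C8 and S6-O4 each drop to a single bond. At the transition state the reacting atoms form a ring of five atoms.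

The forecaster reasoned that no charges would separate. It expected the barrier to come mainly from the cyclic five-atom geometry and the partial loss of sulfur-oxygen bonding at the saddle point. It also expected the trifluoromethyl group to ease the approach of O4 slightly by withdrawing electrons from C1. For the product, the forecaster judged that a polarized sulfoxide bond should be worth more than an ordinary sulfur-oxygen single bond. It reasoned that trading an internal alkene for a terminal one would cost energy. It expected the trifluoromethyl group to give the new carbon-oxygen bond little stabilization. The forecaster concluded that the product should lie uphill of the reactant.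

So how high is the climb? For the bookkeeping: barriers are counted from the reactant at its lowest located minimum; unless something else is named they are given in electronic energy, in the gas phase, at ωB97M-V/def2-TZVP//B3LYP-D3(BJ)/def2-SVP. The calculation arrives at a barrier in electronic energy above the reactant at its lowest located minimum at ωB97M-V/def2-TZVP//B3LYP-D3(BJ)/def2-SVP in the gas phase that comes to 25.9 kcal/mol. The blind forecast of 24.0 kcal/mol for the barrier in electronic energy above the reactant at its lowest located minimum at ωB97M-V/def2-TZVP//B3LYP-D3(BJ)/def2-SVP in the gas phase came out 1.9 kcal/mol too low, which counts as a hit.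

Now the same saddle point in other kinds of energy. Zero-point correction brings a barrier in electronic energy with zero-point energy above the reactant at its lowest located minimum at ωB97M-V/def2-TZVP//B3LYP-D3(BJ)/def2-SVP in the gas phase that comes to 25.0 kcal/mol. Thermal terms then give a barrier in enthalpy above the reactant at its lowest located minimum at ωB97M-V/def2-TZVP//B3LYP-D3(BJ)/def2-SVP in the gas phase that comes to 24.7 kcal/mol.

The free energy of activation is the free-energy difference between the transition state and the reactant, the quantity that enters the rate constant of a step.

The harmonic treatment yields a barrier in free energy (harmonic, 1 atm) above the reactant at its lowest located minimum at ωB97M-V/def2-TZVP//B3LYP-D3(BJ)/def2-SVP in the gas phase that comes to 26.0 kcal/mol. Switching the standard state yields a barrier in free energy (harmonic, 1 M) above the reactant at its lowest located minimum at ωB97M-V/def2-TZVP//B3LYP-D3(BJ)/def2-SVP in the gas phase that comes to 26.0 kcal/mol. Reworking the low modes gives a barrier in free energy (low modes after Grimme, 1 atm) above the reactant at its lowest located minimum at ωB97M-V/def2-TZVP//B3LYP-D3(BJ)/def2-SVP in the gas phase that comes to 25.5 kcal/mol, and its standard-state partner is a barrier in free energy (low modes after Grimme, 1 M) above the reactant at its lowest located minimum at ωB97M-V/def2-TZVP//B3LYP-D3(BJ)/def2-SVP in the gas phase that comes to 25.5 kcal/mol.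

Next, the geometries stay put and the method changes: the barrier in electronic energy above the reactant at its lowest located minimum in the gas phase, always with the saddle point and the minima on both sides as optimised at B3LYP-D3(BJ)/def2-SVP, comes to 13.1 kcal/mol at B3LYP-D3(BJ)/def2-SVP, 19.8 kcal/mol at M06-2X/6-311+G(d,p), 16.4 kcal/mol at PBE0-D3(BJ)/def2-SVP, 19.1 kcal/mol at ωB97X-D/def2-SVP and 25.9 kcal/mol at ωB97M-V/def2-TZVP. Measured against the geometry's own method, going from B3LYP-D3(BJ)/def2-SVP to PBE0-D3(BJ)/def2-SVP//B3LYP-D3(BJ)/def2-SVP, in electronic energy in the gas phase, raises the barrier, counted from the reactant at its lowest located minimum, by 3.3 kcal/mol. On the same footing, going from B3LYP-D3(BJ)/def2-SVP to ωB97X-D/def2-SVP//B3LYP-D3(BJ)/def2-SVP, in electronic energy in the gas phase, raises the barrier, counted from the reactant at its lowest located minimum, by 6.0 kcal/mol. The third comparison: going from B3LYP-D3(BJ)/def2-SVP to M06-2X/6-311+G(d,p)//B3LYP-D3(BJ)/def2-SVP, in electronic energy in the gas phase, raises the barrier, counted from the reactant at its lowest located minimum, by 6.7 kcal/mol.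

Solvent comes last. Going from the gas phase to a conductor-like polarizable continuum model of toluene at B3LYP-D3(BJ)/def2-SVP, in electronic energy, raises the barrier, counted from the reactant at its lowest located minimum, by 1.6 kcal/mol. Going from the gas phase to the SMD (solvation model based on density) continuum model of toluene at B3LYP-D3(BJ)/def2-SVP, in electronic energy, raises the barrier, counted from the reactant at its lowest located minimum, by 1.1 kcal/mol. Two further cases remain. Going from the gas phase to a conductor-like polarizable continuum model of acetonitrile at B3LYP-D3(BJ)/def2-SVP, in electronic energy, raises the barrier, counted from the reactant at its lowest located minimum, by 2.9 kcal/mol. Going from the gas phase to the SMD (solvation model based on density) continuum model of acetonitrile at B3LYP-D3(BJ)/def2-SVP, in electronic energy, raises the barrier, counted from the reactant at its lowest located minimum, by 2.2 kcal/mol.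

Now where the step leads. The path ends with a 1.7 kcal/mol reaction energy in electronic energy between the minima at the two ends of the path at ωB97M-V/def2-TZVP//B3LYP-D3(BJ)/def2-SVP in the gas phase. The geometry's own method has a -7.7 kcal/mol reaction energy in electronic energy between the minima at the two ends of the path at B3LYP-D3(BJ)/def2-SVP in the gas phase. The step also shows a 1.7 kcal/mol reaction energy in electronic energy between the separate, relaxed molecules of the two sides at ωB97M-V/def2-TZVP//B3LYP-D3(BJ)/def2-SVP in the gas phase. The blind forecast of 9.0 kcal/mol for the reaction energy in electronic energy between the separate, relaxed molecules of the two sides at ωB97M-V/def2-TZVP//B3LYP-D3(BJ)/def2-SVP in the gas phase came out 7.3 kcal/mol too high.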